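`[CH:2]#[N+:3][S-:8].COC[C:4](c1ncco1)=[O:5]`

Note to self, start with the structures. One partner is a three-atom chain: C2 carries a single hydrogen and a triple bond to N3, which bears the positive charge, and S8 at the far end bears the negative charge. In the other partner, C4 is a carbonyl carbon double-bonded to O5. It carries a methoxymethyl group and a five-membered ring containing nitrogen and oxygen, attached through the ring carbon that lies between those two atoms.

As drawn: `[CH:2]#[N+:3][S-:8].COC[C:4](c1ncco1)=[O:5]>>COC[C@:4]1(c2ncco2)[CH:2]=[N:3][S:8][O:5]1`

The step drawn here, read from left to right, is a 1,3-dipolar cycloaddition of a nitrile sulfide to a carbonyl group. This way round is computed here as a rival to the other one; whether partners of these two kinds take it in an experiment is not said here.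

Two bonds form, C2-C4 and S8-O5, while C2-N3 drops from a triple to a double bond and C4-O5 drops to a single bond. The product has a new five-membered ring. What is open: how high is the saddle point, what happens to that number as the kind of energy changes, and where does the step end up?

One convention for these notes: unless something else is named, an energy here is an electronic energy at ωB97M-V/def2-TZVP on geometries from B3LYP-D3(BJ)/def2-SVP in the gas phase, and a barrier is counted from the separated molecules. The calculation finds a barrier of 15.9 kcal/mol in electronic energy above the separated molecules at ωB97M-V/def2-TZVP//B3LYP-D3(BJ)/def2-SVP in the gas phase. Zero-point energy brings a barrier of 17.3 kcal/mol in electronic energy with zero-point energy above the separated molecules at ωB97M-V/def2-TZVP//B3LYP-D3(BJ)/def2-SVP in the gas phase. Enthalpy comes next, with a barrier of 16.4 kcal/mol in enthalpy above the separated molecules at ωB97M-V/def2-TZVP//B3LYP-D3(BJ)/def2-SVP in the gas phase. Then free energy enters, and the computed value is a barrier of 28.5 kcal/mol in free energy (harmonic, 1 atm) above the separated molecules at ωB97M-V/def2-TZVP//B3LYP-D3(BJ)/def2-SVP in the gas phase. On the geometry level itself, going from electronic energy to free energy (harmonic, 1 atm) at B3LYP-D3(BJ)/def2-SVP in the gas phase raises the barrier, counted from the separated molecules, by 12.6 kcal/mol.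

The treatment of low modes after Grimme gives each vibration an entropy between that of a harmonic oscillator and that of a free rotor, the softer the vibration the closer to the rotor, while zero-point energy and enthalpy stay harmonic. This treatment yields a barrier of 29.2 kcal/mol in free energy (low modes after Grimme, 1 atm) above the separated molecules at ωB97M-V/def2-TZVP//B3LYP-D3(BJ)/def2-SVP in the gas phase.

The standard state is the last thing to switch. The harmonic treatment then yields a barrier of 26.6 kcal/mol in free energy (harmonic, 1 M) above the separated molecules at ωB97M-V/def2-TZVP//B3LYP-D3(BJ)/def2-SVP in the gas phase. With the Grimme treatment, the calculation has a barrier of 27.3 kcal/mol in free energy (low modes after Grimme, 1 M) above the separated molecules at ωB97M-V/def2-TZVP//B3LYP-D3(BJ)/def2-SVP in the gas phase.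

Where does the step lead? The step has a reaction energy of -19.0 kcal/mol in electronic energy between the minima at the two ends of the path at ωB97M-V/def2-TZVP//B3LYP-D3(BJ)/def2-SVP in the gas phase. It also has a reaction energy of -4.8 kcal/mol in electronic energy between the minima at the two ends of the path at B3LYP-D3(BJ)/def2-SVP in the gas phase.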